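Notes to self, keep this one plain. Reactant end of the path, nothing touched yet: one open-chain molecule, `C[SiH2:8][CH2:9]/[CH:6]=[CH:4]/c1ccc(C(F)(F)F)cc1`. The silicon is Si8, and it carries a methyl group and two hydrogens. Its fourth bond goes to C9, a methylene carbon. C9 is joined to C6, and C6 is double-bonded to C4. C6 and C4 each carry one hydrogen, and the alkene is drawn trans. C4 also bears an aryl ring: a phenyl ring with a trifluoromethyl group para to the alkene. So the chain C9, C6, C4 has silicon at one end and the aryl ring at the other.

The whole step as drawn: `C[SiH2:8][CH2:9]/[CH:6]=[CH:4]/c1ccc(C(F)(F)F)cc1>>C[SiH2:8][C@@H:4](c1ccc(C(F)(F)F)cc1)[CH:6]=[CH2:9]`. As drawn, from left to right, this step is a 1,3-silyl shift of an allylsilane.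

Now my own walk across the arrow, following the silicon. On the left Si8 is bonded to C9, and on the right it is bonded to C4. Si8-C4 forms. Si8-C9 breaks. In the drawing, C9-C6 rises to a double bond and C6-C4 drops to a single bond. The double bond has moved one position along the chain, and the silicon has gone to the opposite end of it. The methyl group and the two hydrogens on silicon stay with Si8 throughout.

Next, what sits at each reacting atom on the product side. C9 keeps its two hydrogens and is now the terminal carbon of a vinyl group. C6 keeps its one hydrogen and stands in the middle of the chain, as it did on the left. C4 keeps its hydrogen and the aryl ring, and it now also holds the methylsilyl group and the vinyl group. That makes four different groups on C4, and the product is drawn as a single stereoisomer at that carbon. The reactant has a stereocentre nowhere. The trifluoromethyl group stays para on the ring, with C4 attached at the opposite ring position on both sides of the arrow.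

Atoms to keep in view along the path: Si8, C9, C6 and C4.

At B3LYP-D3(BJ)/def2-SVP in the gas phase: electronic energies, counted from the minimum at the reactant end of the path; a bond's progress is the share made of its change in Wiberg bond order between the path's two ends. The barrier comes to 46.1 kcal/mol, the reaction energy to +5.7 kcal/mol. The saddle point has Si8-C4 at 2.37 Å (bond order 0.24) and Si8-C9 at 2.45 Å (bond order 0.20). 53%: so far, on the mean, the two forming and breaking bonds have come at the saddle point; over 181 steps of the class, computed alike, the median is 51%, and the middle eight tenths run from 49% to 53%: this step lies at the upper edge of that span, within a point of its end. Of these steps the half with a reaction energy of +4.2 kcal/mol or under has its saddle points at a median of 51%, the other half at 53%: in this class the bonds have come less far at the saddle points of the less uphill steps; this step is of the more uphill half. Its class beside two others computed alike, in the order of their median reaction energies; each gives that median and the median of how far the bonds have come at the saddle points: a 1,3-dipolar cycloaddition of a nitrile ylide to an imine, 35 steps: -56.2 kcal/mol, 26%; a four-electron ring opening of a 2H-oxete, 237 steps: -27.4 kcal/mol, 49%; this step's class, 181 steps: +4.2 kcal/mol, 51%. In 0 of every 100 steps of this step's class the bond that stands in Si8-C4's place is further along at the saddle point than the one in Si8-C9's, in 98 the other way round; in 2 the two are level or no call can be made; in this step Si8-C9 is the further along. On a next step of this step's class allow for 2 points to either side of the class's median: eight of ten or more of its steps lie within that; less far the less uphill that next step is.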